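The question: which bonds change in the step `CC(C)C[C:1]1=[CH:8][CH2:4][S:7](=O)(=O)[CH2:5]1>>CC(C)C[C:1]([CH:8]=[CH2:4])=[CH2:5].O=[S:7]=O`, and how high is its barrier? The reactant `CC(C)C[C:1]1=[CH:8][CH2:4][S:7](=O)(=O)[CH2:5]1` is a five-membered ring made of C1, C8, C4, S7 and C5. S7 is a sulfone sulfur: it carries two oxygens and is bonded to the methylene carbons C4 and C5. C1 bears the isobutyl group and is joined to C8 by the ring's double bond, and C8 carries one hydrogen. The two carbons on sulfur therefore differ as drawn: C5 stands next to C1, the carbon with the isobutyl group, and C4 stands next to C8, the carbon with the hydrogen.

The products settle which bonds change. Sulfur appears in `O=[S:7]=O`, with both of its oxygens and with no bond to carbon. C4-S7 breaks and C5-S7 breaks in the same step. The four ring carbons remain in one chain, running C5, C1, C8, C4, as the diene `[CH2:4]=[CH:8][C:1](=[CH2:5])CC(C)C`, with the isobutyl group still on C1. Each of the chain's three carbon-carbon links is already present in the reactant, so no new bond forms and the change lies in their order. C4-C8 rises to a double bond, C1-C5 rises to a double bond, and C8-C1 drops to a single bond. No hydrogen moves: C4 and C5 become the two methylene ends of the diene, and C8 keeps its hydrogen. How high is the barrier to this loss of sulfur dioxide?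

Energies are electronic, at B3LYP-D3(BJ)/def2-SVP; the barrier is counted from the minimum at the reactant end of the path; each number in a solvent rests on single points at the gas-phase geometries and is set against the gas phase; 0.5 kcal/mol or less counts as about the same. The calculation finds a barrier of 20.1 kcal/mol in the gas phase for this step. In the conductor-like model acetonitrile raises the barrier by 1.6 kcal/mol and toluene raises it by 1.0 kcal/mol. In SMD acetonitrile raises the barrier by 1.6 kcal/mol and toluene raises it by 0.9 kcal/mol. Which of the two continuum models is used, the conductor-like one or SMD, moves the barrier by no more than 0.5 kcal/mol for either solvent. By charge is meant the IAO charge. The labelled atoms are, as drawn, the four ring carbons C1, C8, C4 and C5 and the sulfur S7: C4-S7 and C5-S7 break, C4-C8 and C1-C5 rise to double bonds, and C8-C1 drops to a single bond. At the transition state the labelled atoms bear 0.64 e less charge, signs aside, than at the reactant end of the path. In every 100 steps computed alike whose labelled atoms bear over 0.10 e less charge, signs aside, at the transition state, acetonitrile in the conductor-like model lowers the barrier in 31, raises it in 34 and leaves it about the same in 35: this step belongs to the 34 with the higher barrier; in SMD acetonitrile raises this step's barrier. On the same geometries the more reliable ωB97M-V/def2-TZVP gives this step a gas-phase barrier of 34.7 kcal/mol.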